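I start with the bonds. `COC(=O)[N:1]=[N+:7]=[N-:4]` has to meet `C[C:8](C=O)=[CH2:9]`, and two new bonds have to form: one from N1 and one from N4. Each of those nitrogens needs a carbon. The carbons on offer are C8 and C9, joined by a double bond. N1 carries the methoxycarbonyl group, N7 stands in the middle, and N4 is the bare end of the chain. C8 carries a methyl group and a carbonyl group, and C9 is a methylene end. Two pairings are open, and I write both down.

Here is one of them: `COC(=O)[N:1]=[N+:7]=[N-:4].C[C:8](C=O)=[CH2:9]>>COC(=O)[N:1]1[N:7]=[N:4][CH2:9][C@:8]1(C)C=O`. N1-C8 forms and N4-C9 forms. N1-N7 drops to a single bond and C8-C9 drops to a single bond. No bond has to break outright. The product is `COC(=O)[N:1]1[N:7]=[N:4][CH2:9][C@:8]1(C)C=O`, a five-membered ring in which the two atoms with substituents, N1 and C8, are bonded to each other. I call this the substituted carbon at substituted nitrogen path.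

Here is the other pairing: `COC(=O)[N:1]=[N+:7]=[N-:4].C[C:8](C=O)=[CH2:9]>>COC(=O)[N:1]1[N:7]=[N:4][C@:8](C)(C=O)[CH2:9]1`. N1-C9 forms and N4-C8 forms. N1-N7 drops to a single bond and C9-C8 drops to a single bond. The product is `COC(=O)[N:1]1[CH2:9][C@@:8](C)(C=O)[N:4]=[N:7]1`, again a five-membered ring, now with N1 bonded to the methylene end C9 and N4 bonded to C8. I call this the substituted carbon at terminal nitrogen path.

So the fork is clear, and the questions are open. How long are the new bonds at each transition state? How far has each one come? What barrier does each path have, and how wide is the gap between the two?

I need one definition for the progress of a bond: by bond order is meant the Wiberg bond order in the IAO basis, at B3LYP-D3(BJ)/def2-SVP.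

I take the substituted carbon at substituted nitrogen path now. At its transition state the reacting atoms form a ring of five atoms, and the shape is s-cis: the non-reacting carbonyl group on C8 has its oxygen on the same side of its bond to C8 as the double bond C8-C9. Which of the two new bonds is the shorter one there? N4-C9 at the transition state of the substituted carbon at substituted nitrogen path, 2.05 Å, is shorter than N1-C8, 2.21 Å. And how far has each come? N1-C8 stands at 27% of its change in bond order at the transition state of the substituted carbon at substituted nitrogen path, and N4-C9 stands at 41% of its change in bond order.

I put those two questions to the substituted carbon at terminal nitrogen path. Its reacting atoms also form a ring of five atoms, and its shape is s-cis too, with the oxygen of the carbonyl group on C8 on the same side of its bond to C8 as the double bond C9-C8. Which new bond is the shorter one here? N4-C8 at the transition state of the substituted carbon at terminal nitrogen path, 2.30 Å, is longer than N1-C9, 2.07 Å. How far has each come? N1-C9 stands at 37% of its change in bond order at the transition state of the substituted carbon at terminal nitrogen path, and N4-C8 stands at 28% of its change in bond order.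

Now the energies. The level is ωB97M-V/def2-TZVP//B3LYP-D3(BJ)/def2-SVP in the gas phase, the energies are given in electronic energy and a barrier is counted from the separated molecules, unless something else is named. I set the two barriers side by side. The barrier in electronic energy above the separated molecules at ωB97M-V/def2-TZVP//B3LYP-D3(BJ)/def2-SVP in the gas phase on the substituted carbon at substituted nitrogen path, 22.3 kcal/mol, and that on the substituted carbon at terminal nitrogen path, 21.6 kcal/mol, are about the same. How wide is the gap? The barrier in electronic energy above the separated molecules at ωB97M-V/def2-TZVP//B3LYP-D3(BJ)/def2-SVP in the gas phase of the substituted carbon at terminal nitrogen path and that of the substituted carbon at substituted nitrogen path lie 0.7 kcal/mol apart, which counts as about the same. Does that single out one path? The substituted carbon at terminal nitrogen path and the substituted carbon at substituted nitrogen path lie too close to name a winner.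

I turn to what else can be compared. Where does each saddle point sit along its path? The transition state is early in both paths. What about the two rings at the far ends of the paths? The reaction energy in electronic energy between the separate, relaxed molecules of the two sides at ωB97M-V/def2-TZVP//B3LYP-D3(BJ)/def2-SVP in the gas phase on the substituted carbon at substituted nitrogen path, -27.5 kcal/mol, and that on the substituted carbon at terminal nitrogen path, -27.0 kcal/mol, are about the same. One last look at the barriers: how do they compare at the level of the geometries? The barrier in electronic energy above the separated molecules at B3LYP-D3(BJ)/def2-SVP in the gas phase on the substituted carbon at substituted nitrogen path, 14.7 kcal/mol, and that on the substituted carbon at terminal nitrogen path, 14.0 kcal/mol, are about the same.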